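Start with what hangs on the reacting atoms. In `Br[C:3]#[N+:4][O-:5]` a bromine sits on C3, and C3 is triple-bonded to N4, which carries the positive charge, with O5 beyond it carrying the negative one. In `COc1ccc(C[C:9]#[CH:2])cc1` the triple bond runs between C9 and C2: C2 is the end of the chain and holds a hydrogen, while C9 holds a methylene group that leads to a benzene ring with a methoxy group para to that methylene. The product drawn on the right is `COc1ccc(C[c:9]2[c:3](Br)[n:4][o:5][cH:2]2)cc1`. As drawn, from left to right, this step is a 1,3-dipolar cycloaddition of a nitrile oxide to an alkyne.

Two new bonds appear on the product side. C3-C9 forms, joining the carbon that holds the bromine to the carbon that holds the methylene group. O5-C2 forms, joining the oxygen to the carbon that holds the hydrogen. No drawn bond is gone from the product. C3-N4 is triple on the left and double on the right, and C9-C2 is triple on the left and double on the right. The product contains an isoxazole, a ring of five atoms in which oxygen and nitrogen are neighbours. Its bromine-bearing carbon stands between N4 and C9, and its one ring hydrogen is on C2, next to O5. The formal charges of the left side are absent from the product as drawn.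

Electronic energies in the gas phase are used throughout; a reaction energy is the difference between the separate, relaxed molecules of the two sides; both levels are run on one set of geometries, from B3LYP-D3(BJ)/def2-SVP. At B3LYP-D3(BJ)/def2-SVP this step's reaction energy is -88.8 kcal/mol; at B3LYP-D3(BJ)/def2-TZVP it is -83.9 kcal/mol; that is a shift of +4.9 kcal/mol. Within the class, over 231 counted steps, the median shift is +6.5 kcal/mol and eight of ten fall between +5.4 kcal/mol and +7.7 kcal/mol; this step is among those counted and lies under that span. With a further step of this class in hand, the reaction energy at B3LYP-D3(BJ)/def2-TZVP is estimated as the one at B3LYP-D3(BJ)/def2-SVP plus 6.5 kcal/mol; 1.2 kcal/mol is the margin, as far as that span reaches from the median; such a margin covers the move from one level to the other and says nothing of the error left at the second. Worked on this step, -88.8 kcal/mol plus 6.5 kcal/mol makes -82.3 kcal/mol; at B3LYP-D3(BJ)/def2-TZVP the calculation gives -83.9 kcal/mol; the two values lie 1.6 kcal/mol apart, outside the margin.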